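The azide `N#Cc1cccc([N:4]=[N+:5]=[N-:8])c1` has its aromatic ring on N4, and that ring carries a cyano group meta to the azide. N5 sits in the middle of the chain, and N8 stands at its free end with no substituent. The alkyne `COC[C:6]#[CH:3]` has a methoxymethyl group on C6 and a hydrogen on C3. Either end of the alkyne can meet either end of the azide. Both pairings join the molecules through two new bonds and close a five-membered ring. The same atoms enter that ring each time: N4, N5, N8, C3 and C6. What differs is the pairing of the ends.

The path named substituted carbon at substituted nitrogen, `N#Cc1cccc([N:4]=[N+:5]=[N-:8])c1.COC[C:6]#[CH:3]>>COC[c:6]1[n:4](-c2cccc(C#N)c2)[n:5][n:8][cH:3]1`, forms N4-C6 and N8-C3 and gives `COC[c:6]1[cH:3][n:8][n:5][n:4]1-c1cccc(C#N)c1`. In that product the aryl ring and the methoxymethyl group stand on adjacent ring atoms, N4 and C6. The path named substituted carbon at terminal nitrogen, `N#Cc1cccc([N:4]=[N+:5]=[N-:8])c1.COC[C:6]#[CH:3]>>COC[c:6]1[n:8][n:5][n:4](-c2cccc(C#N)c2)[cH:3]1`, forms N4-C3 and N8-C6 and gives `COC[c:6]1[cH:3][n:4](-c2cccc(C#N)c2)[n:5][n:8]1`. Here C3 with its hydrogen stands next to N4, and the methoxymethyl group sits on C6, which is bonded to N8 and C3.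

From these structures the forecaster reasoned along two lines. The forecaster reasoned that the aryl ring and the methoxymethyl group would burden the transition structure on neighbouring ring positions. It reasoned that the small hydrogen of C3 beside N4 would relieve that burden, and that this would favour forming N4-C3 and N8-C6. The forecaster argued that the cyano group would make the azide electron-poor, and that the acceptor orbital of the azide would then matter most, but mistakenly put its weight toward N4, when it lies toward the terminal nitrogen, N8. The forecaster judged that the donor orbital of the alkyne would be weighted toward C3 and, from the mistaken premise about the azide, that matching the large coefficients would pair N4 with C3. The forecaster thought that both effects would be small for this alkyne. The forecaster expected that the two barriers would lie close, and that the path forming N4-C3 and N8-C6 would lie below the other by a stated gap.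

Unless the sentence names something else, read every energy as electronic energy at ωB97M-V/def2-TZVP on geometries from B3LYP-D3(BJ)/def2-SVP in the gas phase and every barrier as measured from the separated molecules. The blind forecast that the substituted carbon at terminal nitrogen path would have the lower barrier does not hold: the barrier in electronic energy above the separated molecules at ωB97M-V/def2-TZVP//B3LYP-D3(BJ)/def2-SVP in the gas phase on the substituted carbon at terminal nitrogen path, 18.5 kcal/mol, is higher than that on the substituted carbon at substituted nitrogen path, 16.9 kcal/mol. On the size of the gap, the blind forecast of 1.5 kcal/mol for the gap by which the substituted carbon at terminal nitrogen path would lie below the other, both barriers taken in electronic energy above the separated molecules at ωB97M-V/def2-TZVP//B3LYP-D3(BJ)/def2-SVP in the gas phase, came out 3.1 kcal/mol too large.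

Each saddle point holds two forming bonds, and the optimised structures give their lengths directly. N4-C6 at the transition state of the substituted carbon at substituted nitrogen path, 2.28 Å, is longer than N8-C3, 2.07 Å. On the other orientation, N8-C6 at the transition state of the substituted carbon at terminal nitrogen path, 2.13 Å, is shorter than N4-C3, 2.24 Å.

The computed ordering of the two paths can now be stated. The barrier in electronic energy above the separated molecules at ωB97M-V/def2-TZVP//B3LYP-D3(BJ)/def2-SVP in the gas phase of the substituted carbon at terminal nitrogen path lies 1.6 kcal/mol above that of the substituted carbon at substituted nitrogen path, and the substituted carbon at substituted nitrogen path is favoured over the substituted carbon at terminal nitrogen path, of the paths computed.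

What separates the two saddle points? The next measure is bond order, and bond orders are Wiberg bond orders in the IAO basis, at B3LYP-D3(BJ)/def2-SVP. Progress comes up at once: the mean share of their change in bond order that the two forming bonds have made at the transition state of the substituted carbon at substituted nitrogen path, 23%, and that at the transition state of the substituted carbon at terminal nitrogen path, 22%, are about the same. On where the saddle points stand along their paths, the transition state is early in both paths.

How evenly do the two forming bonds share the change at each saddle point? The synchronicity at the transition state of the substituted carbon at terminal nitrogen path, 0.94, is larger than that at the transition state of the substituted carbon at substituted nitrogen path, 0.86. At the transition state of the substituted carbon at terminal nitrogen path, N8-C6 and N4-C3 are about equally far along.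

Does the product side separate the paths? The reaction energy in electronic energy between the separate, relaxed molecules of the two sides at ωB97M-V/def2-TZVP//B3LYP-D3(BJ)/def2-SVP in the gas phase on the substituted carbon at substituted nitrogen path, -73.4 kcal/mol, and that on the substituted carbon at terminal nitrogen path, -73.0 kcal/mol, are about the same.

The two barriers can also be read with the method that supplied the geometries. The barrier in electronic energy above the separated molecules at B3LYP-D3(BJ)/def2-SVP in the gas phase on the substituted carbon at terminal nitrogen path, 12.5 kcal/mol, is higher than that on the substituted carbon at substituted nitrogen path, 9.2 kcal/mol.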